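`C=CC[N+:1](=[CH2:3])[O-:5].N#CC[CH:4]=[CH2:7]`

C3-C7 and O5-C4 are the two bonds to be made in `C=CC[N+:1](=[CH2:3])[O-:5].N#CC[CH:4]=[CH2:7]>>C=CC[N:1]1[CH2:3][CH2:7][C@H:4](CC#N)[O:5]1`, and no bond between labelled atoms is broken outright. The step drawn here, read from left to right, is a 1,3-dipolar cycloaddition of a nitrone to an alkene. The nitrone `C=CC[N+:1](=[CH2:3])[O-:5]` is a three-atom chain of C3, N1 and O5. N1 bears the formal positive charge and an allyl group, and it is joined by a double bond to C3, a methylene carbon with two hydrogens. O5 is bound to N1 alone and bears the formal negative charge. The alkene `[CH2:7]=[CH:4]CC#N` has a terminal methylene carbon, C7, doubly bonded to C4, and C4 bears one hydrogen and a cyanomethyl group. On the product side, C3-N1 drops to a single bond, and C7-C4 drops to a single bond. The product `C=CC[N:1]1[CH2:3][CH2:7][C@H:4](CC#N)[O:5]1` has a saturated ring of five atoms, N1, C3, C7, C4 and O5, with oxygen and nitrogen as neighbours. Both formal charges are gone, and N1 and O5 are neutral ring atoms. C4 is a stereocentre, drawn with one configuration. A reaction energy is the difference between the separate, relaxed molecules of the two sides; both levels are run on one set of geometries, from B3LYP-D3(BJ)/def2-SVP; all energies are electronic energies in the gas phase. For this step the calculation gives a reaction energy of -30.3 kcal/mol at B3LYP/def2-SVP and of -35.7 kcal/mol at B3LYP-D3(BJ)/def2-SVP: a shift of -5.4 kcal/mol. In this class, with 482 steps counted, the shift has its median at -7.4 kcal/mol; -9.0 kcal/mol to -6.1 kcal/mol holds eight of ten; this step is among those counted and lies over that span. Given a further step of the class, take 7.4 kcal/mol off the value at B3LYP/def2-SVP, and the result estimates its reaction energy at B3LYP-D3(BJ)/def2-SVP, allowing 1.6 kcal/mol (how far the span above reaches from its median); what the margin covers is the shift's spread among the counted steps, not the error of either level. Applied to this step, the rule turns -30.3 kcal/mol into -37.7 kcal/mol (less 7.4 kcal/mol), where B3LYP-D3(BJ)/def2-SVP gives -35.7 kcal/mol; the difference, 2.0 kcal/mol, is outside the margin.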